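`CC(C)(C)c1ccc(-[c:3]2[n:5][s:1][c:4](=O)[o:9]2)s1`

Look at the drawing first. C3 carries a thienyl ring with a tert-butyl group on it, and C3 is bonded to N5 and O9. N5 is bonded to S1. C4 holds the exocyclic carbonyl oxygen and is bonded to both S1 and O9. The reactant's five-membered ring holds one sulfur, one nitrogen, one oxygen and two carbons.

Step as drawn: `CC(C)(C)c1ccc(-[c:3]2[n:5][s:1][c:4](=O)[o:9]2)s1>>CC(C)(C)c1ccc([C:3]#[N+:5][S-:1])s1.O=[C:4]=[O:9]`.

The step drawn here, read from left to right, is a loss of carbon dioxide from a 1,3,4-oxathiazol-2-one to a nitrile sulfide.

Two ring bonds break, C3-O9 and S1-C4. That leaves C3, N5 and S1 in one product, with C4, O9 and the carbonyl oxygen in carbon dioxide. C4-O9 gains double-bond character, and C3-N5 becomes a triple bond. No outside partner is drawn.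

How high should the climb be? The forecaster reasoned that two strong sigma bonds would have to stretch while the pi systems of both fragments were only partly formed. It reasoned that the carbonyl on C4 should help by pre-organising the carbon dioxide fragment. For the far end of the step, the forecaster thought carbon dioxide would be very stable. It also expected the nitrile sulfide to be a high-energy dipole with a weak nitrogen-sulfur linkage. The forecaster concluded that the fragmentation should be uphill on electronic energy alone.

Time for the calculation. Energies are given in electronic energy at ωB97M-V/def2-TZVP//B3LYP-D3(BJ)/def2-SVP in the gas phase, unless something else is named, and a barrier is counted from the reactant at its lowest located minimum. The saddle point stands at a barrier in electronic energy above the reactant at its lowest located minimum at ωB97M-V/def2-TZVP//B3LYP-D3(BJ)/def2-SVP in the gas phase that comes to 41.4 kcal/mol. The blind forecast of 35.0 kcal/mol for the barrier in electronic energy above the reactant at its lowest located minimum at ωB97M-V/def2-TZVP//B3LYP-D3(BJ)/def2-SVP in the gas phase came out 6.4 kcal/mol too low.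

Now walk through the kinds of energy for that same saddle point. Zero-point energy enters with a barrier in electronic energy with zero-point energy above the reactant at its lowest located minimum at ωB97M-V/def2-TZVP//B3LYP-D3(BJ)/def2-SVP in the gas phase that comes to 39.3 kcal/mol. Enthalpy comes next, with a barrier in enthalpy above the reactant at its lowest located minimum at ωB97M-V/def2-TZVP//B3LYP-D3(BJ)/def2-SVP in the gas phase that comes to 39.8 kcal/mol. Free energy arrives as a barrier in free energy (harmonic, 1 atm) above the reactant at its lowest located minimum at ωB97M-V/def2-TZVP//B3LYP-D3(BJ)/def2-SVP in the gas phase that comes to 37.5 kcal/mol. Switching the standard state gives a barrier in free energy (harmonic, 1 M) above the reactant at its lowest located minimum at ωB97M-V/def2-TZVP//B3LYP-D3(BJ)/def2-SVP in the gas phase that comes to 37.5 kcal/mol.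

Grimme's treatment of low modes places each vibration's entropy between that of a harmonic oscillator and that of a free rotor, the softer the vibration the closer to the rotor, while zero-point energy and enthalpy stay harmonic. Under that treatment the calculation has a barrier in free energy (low modes after Grimme, 1 atm) above the reactant at its lowest located minimum at ωB97M-V/def2-TZVP//B3LYP-D3(BJ)/def2-SVP in the gas phase that comes to 38.2 kcal/mol. Switching the standard state there gives a barrier in free energy (low modes after Grimme, 1 M) above the reactant at its lowest located minimum at ωB97M-V/def2-TZVP//B3LYP-D3(BJ)/def2-SVP in the gas phase that comes to 38.2 kcal/mol.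

Now the method, with the structures left alone. On the geometries optimised at B3LYP-D3(BJ)/def2-SVP, the saddle point's and those of the minima on both sides, the barrier in electronic energy above the reactant at its lowest located minimum in the gas phase comes to 33.5 kcal/mol at B3LYP-D3(BJ)/def2-SVP, 34.2 kcal/mol at B3LYP/6-31G(d), 40.5 kcal/mol at PBE0-D3(BJ)/def2-TZVP, 40.6 kcal/mol at ωB97X-D/def2-TZVP and 41.4 kcal/mol at ωB97M-V/def2-TZVP. Each one can also be set against the geometry's own level. In electronic energy in the gas phase, the change from B3LYP-D3(BJ)/def2-SVP to B3LYP/6-31G(d)//B3LYP-D3(BJ)/def2-SVP moves the barrier, counted from the reactant at its lowest located minimum, by 0.7 kcal/mol, which counts as about the same. For the second comparison, in electronic energy in the gas phase, the change from B3LYP-D3(BJ)/def2-SVP to PBE0-D3(BJ)/def2-TZVP//B3LYP-D3(BJ)/def2-SVP raises the barrier, counted from the reactant at its lowest located minimum, by 7.0 kcal/mol. And for the third, in electronic energy in the gas phase, the change from B3LYP-D3(BJ)/def2-SVP to ωB97X-D/def2-TZVP//B3LYP-D3(BJ)/def2-SVP raises the barrier, counted from the reactant at its lowest located minimum, by 7.1 kcal/mol.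

Where does the step lead? The path ends with a reaction energy of 17.6 kcal/mol in electronic energy between the minima at the two ends of the path at ωB97M-V/def2-TZVP//B3LYP-D3(BJ)/def2-SVP in the gas phase. The geometry's own level has a reaction energy of 7.8 kcal/mol in electronic energy between the minima at the two ends of the path at B3LYP-D3(BJ)/def2-SVP in the gas phase. The two sides show a reaction energy of 21.9 kcal/mol in electronic energy between the separate, relaxed molecules of the two sides at ωB97M-V/def2-TZVP//B3LYP-D3(BJ)/def2-SVP in the gas phase. The blind forecast of 7.0 kcal/mol for the reaction energy in electronic energy between the separate, relaxed molecules of the two sides at ωB97M-V/def2-TZVP//B3LYP-D3(BJ)/def2-SVP in the gas phase came out 14.9 kcal/mol too low.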